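`n12cc(O)c(cc1C[N:5](CC2)Cc1ccc(OC)cc1)=O.C[CH2:4][Br:6]`

N5-C4 has to form and C4-Br6 has to break, and both stand in the drawing: `n12cc(O)c(cc1C[N:5](CC2)Cc1ccc(OC)cc1)=O.C[CH2:4][Br:6]>>COc1ccc(C[N@+:5]2([CH2:4]C)CCn3cc(O)c(=O)cc3C2)cc1.[Br-:6]`. N5 is the ring nitrogen of the substrate, and it carries the methoxybenzyl group and two ring carbons. C4 is the methylene carbon of the bromoethane, the one bonded to Br6. In the product N5 carries four carbons and a formal positive charge, the ethyl group among them, and Br6 stands alone as bromide with a negative charge. The step is a displacement of halide from an alkyl halide by a tertiary amine.

A chemist handed one barrier for this step has three questions. How high is it? Which kind of energy stands behind the number? Where does the count begin?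

For the figures below, the scale is gas-phase electronic energy, from the separate molecules, unless noted. The energies and coordinates rest on the neural network potential OrbMol v2. The calculation gives the step a barrier of 27.7 kcal/mol, in electronic energy, above the separate molecules. The path began from one initial conformer.

Now the kind of energy changes, straight to free energy, with the low modes treated after Grimme. That treatment scores each vibration somewhere between a plain oscillator and a free rotor, and the softer the vibration, the closer to the rotor. The same saddle point then has a barrier of 42.5 kcal/mol, in free energy (Grimme's treatment of low modes, 1 atm and 298 K), above the isolated molecules. In free energy, the barrier from the isolated molecules lies 14.8 kcal/mol higher than in electronic energy.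

The last question is the zero of the count. Back in electronic energy, the saddle point has a barrier of 35.8 kcal/mol, in electronic energy, above the complex of the two partners. Counting from the two partners' complex instead of the separated molecules puts 8.1 kcal/mol on the electronic barrier. In free energy, the same saddle point has a barrier of 37.5 kcal/mol, in free energy, above the complex of both partners. The potential was fitted to ωB97M-V with def2-TZVPD.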